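Question: for the ring contraction `C[n:8]1[nH][c:3](O)[c:1](N)[c:4]1=[O:7]>>C[N:8]1N[C@@:3]1(O)[C:1](N)=[C:4]=[O:7]`, what did a forecast made from the structures alone say about the barrier, the two changing bond lengths and the position of the transition state, and what does the calculation give?

The forecaster could see the two drawn structures, the list of bonds that change, and the method and medium to be used. It could not see any energy, any distance or any bond order from the calculation.

The structures themselves say this. The reactant `C[n:8]1[nH][c:3](O)[c:1](N)[c:4]1=[O:7]` is a five-membered ring that holds two neighbouring nitrogen atoms. N8 carries the methyl group and is bonded to the carbonyl carbon C4. C3 carries the hydroxyl group and is bonded to the other ring nitrogen. C1 carries the amino group and lies between C3 and C4. In the step N8-C4 breaks and N8-C3 forms. The product `C[N:8]1N[C@@:3]1(O)[C:1](N)=[C:4]=[O:7]` therefore has a three-membered ring made of N8, the other nitrogen and C3. C4 keeps only two neighbours, C1 and O7, and is drawn as the middle carbon of a ketene. The reacting atoms N8, C3, C1 and C4 form a ring of four atoms at the transition state.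

The forecaster reasoned that N8-C4 has partial double-bond character through the neighbouring carbonyl group, so that its rupture should be costly. It expected the closure of a three-membered ring onto C3 to add to the cost. The forecaster thought that the hydroxyl group on C3 and the amino group on C1 could give some help with developing charge, but it judged that this help would not offset what the five-membered ring gives up. From this the forecaster concluded that the climb should be a very high one. The forecaster assumed that the product would lie well above the reactant, and it inferred that the transition state should look like the product. It therefore expected a late transition state. In that geometry the new bond was expected to be already fairly short, and the old bond was expected to be stretched well past an ordinary single bond.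

Now the calculation, geometry first. The saddle point shows lengths of 1.72 Å for N8-C3 and 1.77 Å for N8-C4 at the transition state. For reference, the calculation gives N8-C4 measuring 1.42 Å at the reactant end of the path and N8-C3 measuring 1.42 Å at the product end of the path. How far each bond has changed is a matter of bond orders, and for these charges are IAO charges and bond orders are Wiberg bond orders in the IAO basis, at B3LYP-D3(BJ)/def2-SVP. The calculation gives a bond order of 0.54 for N8-C3 at the transition state and a bond order of 0.53 for N8-C4. On that scale on average the two forming and breaking bonds stand at 52% of their change in bond order. As for the course of the path, the path runs in one stage, and along the path N8-C3 and N8-C4 change together.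

The energy comes next. For the energies of this answer, the level is ωB97M-V/def2-TZVP//B3LYP-D3(BJ)/def2-SVP in the gas phase and the energies are given in electronic energy, unless something else is named; a barrier is counted from the minimum at the reactant end of the path. The calculation gives a barrier of 81.0 kcal/mol in electronic energy above the minimum at the reactant end of the path at ωB97M-V/def2-TZVP//B3LYP-D3(BJ)/def2-SVP in the gas phase. Across the whole step it gives a reaction energy of 58.0 kcal/mol in electronic energy between the minima at the two ends of the path at ωB97M-V/def2-TZVP//B3LYP-D3(BJ)/def2-SVP in the gas phase.

The verdicts follow item by item. On the height of the climb, the blind forecast of 72.0 kcal/mol for the barrier in electronic energy above the minimum at the reactant end of the path at ωB97M-V/def2-TZVP//B3LYP-D3(BJ)/def2-SVP in the gas phase came out 9.0 kcal/mol too low. On the bond that closes the small ring, the blind forecast of 1.85 Å for N8-C3 at the transition state came out 0.13 Å too long, which counts as a hit. On the bond that opens the five-membered ring, the forecast of 2.05 Å for N8-C4 came out 0.28 Å too long. On where the saddle point lies along the path, the blind forecast that the transition state would be late does not hold: this is a central transition state.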